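A: The forecaster could see the structures, the bonds that change, the level and the medium. It had sight of no number from the calculation. The step as drawn is `CS[C:4](=[S:6])[O:5][C@@H:8](C(C)(C)C)[CH3:7]>>CS[C:4]([SH:6])=[O:5].CC(C)(C)[CH:8]=[CH2:7]`.

B: What do the structures themselves tell us?

A: As drawn, from left to right, this step is a Chugaev elimination.

A: C8 carries a tert-butyl group and the methyl carbon C7, O5 joins C8 to C4, and C4 is double-bonded to S6. H7 is bonded to C7. H7-S6 forms, while H7-C7 and C8-O5 break. C7-C8 rises to a double bond, O5-C4 rises to a double bond, and C4-S6 drops to a single bond.

B: What did the forecaster make of the two breaking bonds?

A: The forecaster reasoned that C8-O5 would stretch considerably because it would be the weaker and more ionic component. The forecaster expected H7-C7 to be only partly broken at the transition state.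

B: And the place of the transition state on the path?

A: The forecaster reasoned that bond breaking would have come a good way and that bond formation to sulfur would remain incomplete. It concluded that the transition state would sit roughly in the middle.

B: The barrier?

A: The forecaster thought that the tert-butyl group on C8 should encourage the cleavage of C8-O5 and should lower the barrier a little.

B: Now the calculation. Begin with the hydrogen on C7.

A: The optimised structures have H7-C7 measuring 1.09 Å at the reactant end of the path and H7-C7 measuring 1.23 Å at the transition state. The forecast of 1.40 Å for H7-C7 is 0.17 Å longer than the calculated value.

B: The carbon-oxygen bond?

A: The calculation finds C8-O5 measuring 1.46 Å at the reactant end of the path and C8-O5 measuring 2.20 Å at the transition state. The forecast of 2.05 Å for C8-O5 is 0.15 Å shorter than the calculated value and counts as a hit.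

B: And the bond forming to sulfur?

A: The path carries H7-S6 measuring 1.84 Å and H7-S6 measuring 1.36 Å at the product end of the path.

B: How far have the bonds come at the transition state?

A: Charges are IAO charges and bond orders are Wiberg bond orders in the IAO basis, at B3LYP-D3(BJ)/def2-SVP. The transition state carries C8-O5 with a bond order of 0.23 at the transition state, H7-C7 with a bond order of 0.61 and H7-S6 with a bond order of 0.30. C8-O5 has made 73% of its change in bond order, and H7-C7 has made 37% of its change in bond order. H7-S6 has made 31% of its change in bond order.

B: In what sequence do they move?

A: Along the path C8-O5 changes before H7-C7, and along the path H7-C7 and H7-S6 change together. Along the path the bonds change in one stage.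

B: And the three as a group?

A: The three forming and breaking bonds have made 47% of their change in bond order on average at the transition state. The blind forecast that the transition state would be central holds: the saddle point is central.

B: That leaves the energy. What separates the two ends, and how high is the climb?

A: The level is ωB97M-V/def2-TZVP//B3LYP-D3(BJ)/def2-SVP in the gas phase and the energies are given in electronic energy, unless something else is named; a barrier is counted from the minimum at the reactant end of the path. The calculation gives a reaction energy of 4.7 kcal/mol in electronic energy between the minima at the two ends of the path at ωB97M-V/def2-TZVP//B3LYP-D3(BJ)/def2-SVP in the gas phase. For the climb, the step has a barrier in electronic energy above the minimum at the reactant end of the path at ωB97M-V/def2-TZVP//B3LYP-D3(BJ)/def2-SVP in the gas phase that comes to 33.6 kcal/mol. The blind forecast of 32.0 kcal/mol for the barrier in electronic energy above the minimum at the reactant end of the path at ωB97M-V/def2-TZVP//B3LYP-D3(BJ)/def2-SVP in the gas phase lies 1.6 kcal/mol under the calculated value and counts as a hit.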